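Notes on this one, for later use. The structures as drawn: `c1(C(=O)N[CH:8](CC)CC)nc(cnc1N)-c1cc(C)cc(c1)C.c1c2C([N:4]([O:2])C(=O)c2ccc1)=O>>Cc1cc(C)cc(-c2nc(C(=O)N[C:8](CC)CC)c(nc2)N)c1.c12c(C(=O)[N:4]([OH:2])C1=O)cccc2`. Read left to right, the step is a hydrogen atom transfer to the phthalimide N-oxyl radical.

On the left, C8 of the substrate carries H8, two ethyl groups and the amide nitrogen. O2 of the phthalimide oxyl sits on the ring nitrogen N4. On the right, the former H8 sits on O2 and C8 has lost it. So C8-H8 breaks and H8-O2 forms.

The forecaster was shown the structures, the bonds that change, the method and what was asked, but no number. The forecaster judged C8 a well-activated donor. It reasoned that the radical on C8 should draw stabilisation from the two alkyl groups and the lone pair of the amide nitrogen. It thought the carbonyl and the electron-poor ring should partly tie up that lone pair. It expected only a moderately strong oxygen-hydrogen bond in the hydroxy imide because it thought the oxyl radical stabilised. The forecaster concluded that the step should sit close to thermoneutral or slightly uphill. It expected polar charge transfer to help the transition state, and it thought the acyl group should limit that help. It reasoned that loss of zero-point energy in the stretching bond should lower the barrier. It also reasoned that contact between the partners, partly lost at the saddle point, and a tighter arrangement should raise it. The forecaster pictured a nearly symmetric transition state, slightly late. It expected H8 near the centre between C8 and O2. It expected H8-O2 to be the shorter of the two because it thought bonds to oxygen intrinsically shorter.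

Now the energies. Counting starts at the complex of both partners, with gas-phase free energy (low modes after Grimme, 298 K, 1 atm). Both geometries and energies were produced by OrbMol v2 (a neural network potential). The potential stands in for ωB97M-V/def2-TZVPD. The electronic energies were corrected by a small network trained on similar steps at the potential's target DFT level.

The climb for this step comes to a barrier of 16.8 kcal/mol. The blind forecast of 13.0 kcal/mol for the barrier proved 3.8 kcal/mol too low. For the step as a whole, the calculation yields a reaction energy that comes to 8.5 kcal/mol, between the path's two minima, where the products lie together as one complex. At this level and between those minima, the step lies further uphill than the guess of close to thermoneutral or slightly uphill. The barrier counts from one arrangement and conformer of the partners, and a lower one is not ruled out.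

On to geometry, with the oxygen's bond to the ring nitrogen: the optimised structures have an N4-O2 length of 1.25 Å at the start of the path, N4-O2 at 1.32 Å in the transition structure and N4-O2 at 1.36 Å in the path's last minimum.

The substrate's bond to hydrogen comes next: the reactant has C8-H8 measuring 1.09 Å at the path's reactant end, and the saddle point shows C8-H8 of length 1.29 Å in the transition state. The guess of 1.30 Å for C8-H8 proved 0.01 Å too long.

Over on the oxygen, the product carries an H8-O2 length of 0.98 Å in the path's last minimum, and the saddle point shows an H8-O2 length of 1.27 Å at the saddle. The guess of 1.21 Å for H8-O2 was 0.06 Å too short. The correction enters the electronic energy only, and the thermal terms are the potential's own.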